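`C/[C:5]([CH3:6])=[CH:7]/[CH-:10][N+:4]#[C:9]CC#N`

Structures first, so I can rebuild this later without looking anything up. C5 carries two methyl groups, and C6 is one of them, with H6 among its three hydrogens. C5 is double-bonded to C7, and C7 is bonded to C10, the carbon with the formal minus charge. C10 sits on N4, which has the formal plus charge and a triple bond to C9. C9 has no hydrogen and carries a methylene group bearing the cyano group. The whole step as drawn: `C/[C:5]([CH3:6])=[CH:7]/[CH-:10][N+:4]#[C:9]CC#N>>C[C:5](=[CH2:6])/[CH:7]=[CH:10]\[N:4]=[CH:9]\CC#N`.

As drawn, from left to right, this step is a [1,6] shift of hydrogen from a methyl group, cis to the dipole on the far carbon of the vinyl group, to the nitrile carbon of a C-vinyl nitrile ylide, giving a 2-azatriene.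

Reading the two sides against each other, H6 has to travel from C6 to C9. The H6-C6 bond breaks and the H6-C9 bond forms. C6-C5 rises to a double bond, C7-C10 rises to a double bond, C5-C7 drops to a single bond, and N4-C9 drops from a triple to a double bond. The second methyl group stays on C5, and the drawn product has no formal charges.

How high is the saddle point between these two structures? How does that number move when electronic energy gives way to other kinds of energy? And what happens to it on the same geometries at other levels?

Convention for these notes: unless something else is named, barriers are counted from the reactant at its lowest located minimum and given in electronic energy, in the gas phase, at ωB97M-V/def2-TZVP//B3LYP-D3(BJ)/def2-SVP. On that footing the hydrogen transfer has a barrier of 18.5 kcal/mol in electronic energy above the reactant at its lowest located minimum at ωB97M-V/def2-TZVP//B3LYP-D3(BJ)/def2-SVP in the gas phase.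

Now the kinds of energy, one at a time. The first correction gives a barrier of 16.4 kcal/mol in electronic energy with zero-point energy above the reactant at its lowest located minimum at ωB97M-V/def2-TZVP//B3LYP-D3(BJ)/def2-SVP in the gas phase. Next comes a barrier of 15.5 kcal/mol in enthalpy above the reactant at its lowest located minimum at ωB97M-V/def2-TZVP//B3LYP-D3(BJ)/def2-SVP in the gas phase.

The next quantity is the height that a rate constant depends on, with the thermal population of the vibrations, rotations and translations of both structures counted in.

For this step the calculation arrives at a barrier of 18.0 kcal/mol in free energy (harmonic, 1 atm) above the reactant at its lowest located minimum at ωB97M-V/def2-TZVP//B3LYP-D3(BJ)/def2-SVP in the gas phase. Switching the standard state gives a barrier of 18.0 kcal/mol in free energy (harmonic, 1 M) above the reactant at its lowest located minimum at ωB97M-V/def2-TZVP//B3LYP-D3(BJ)/def2-SVP in the gas phase. Handling the low modes separately gives a barrier of 17.7 kcal/mol in free energy (low modes after Grimme, 1 atm) above the reactant at its lowest located minimum at ωB97M-V/def2-TZVP//B3LYP-D3(BJ)/def2-SVP in the gas phase. Switching the standard state once more leaves the step with a barrier of 17.7 kcal/mol in free energy (low modes after Grimme, 1 M) above the reactant at its lowest located minimum at ωB97M-V/def2-TZVP//B3LYP-D3(BJ)/def2-SVP in the gas phase.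

Next, the geometries stay put and only the level changes. With the saddle point and the minima on both sides kept as optimised at B3LYP-D3(BJ)/def2-SVP, the barrier in electronic energy above the reactant at its lowest located minimum in the gas phase comes to 15.0 kcal/mol at B3LYP-D3(BJ)/def2-SVP, 16.9 kcal/mol at B3LYP-D3(BJ)/def2-TZVP, 18.5 kcal/mol at M06-2X/6-311+G(d,p), 17.4 kcal/mol at M06-2X/6-31G(d) and 18.5 kcal/mol at ωB97M-V/def2-TZVP.

Set against the geometry's own level, in electronic energy in the gas phase, the change from B3LYP-D3(BJ)/def2-SVP to B3LYP-D3(BJ)/def2-TZVP//B3LYP-D3(BJ)/def2-SVP raises the barrier, counted from the reactant at its lowest located minimum, by 1.9 kcal/mol. In the same comparison, in electronic energy in the gas phase, the change from B3LYP-D3(BJ)/def2-SVP to M06-2X/6-31G(d)//B3LYP-D3(BJ)/def2-SVP raises the barrier, counted from the reactant at its lowest located minimum, by 2.4 kcal/mol. Likewise, in electronic energy in the gas phase, the change from B3LYP-D3(BJ)/def2-SVP to M06-2X/6-311+G(d,p)//B3LYP-D3(BJ)/def2-SVP raises the barrier, counted from the reactant at its lowest located minimum, by 3.5 kcal/mol.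

Last, where the step leads. The step has a reaction energy that comes to -15.4 kcal/mol in electronic energy between the minima at the two ends of the path at B3LYP-D3(BJ)/def2-SVP in the gas phase. The step shows a reaction energy that comes to -21.2 kcal/mol in electronic energy between the minima at the two ends of the path at ωB97M-V/def2-TZVP//B3LYP-D3(BJ)/def2-SVP in the gas phase.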